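Notes to self on the ring closure `C/[CH:9]=[C:1](C)\[CH:4]=[CH:6]\O>>C[C@H:9]1[C:1](C)=[CH:4][C@H:6]1O`. Start with what sits where. The four reacting carbons run C9, C1, C4, C6 along the chain of `C/[CH:9]=[C:1](C)\[CH:4]=[CH:6]\O`. C9 is a chain end carrying a methyl group and one hydrogen. C1 next to it carries the other methyl group. C4 has only a hydrogen. C6, the other chain end, carries the hydroxyl group. In the product `C[C:1]1=[CH:4][C@@H:6](O)[C@H:9]1C` these same four atoms make up a four-membered ring, with the methyl group on C9 and the hydroxyl group on C6 now on neighbouring ring carbons, both stereocentres.

The bond list is short. C6-C9 forms, and this is the only new bond. C1-C9 drops to a single bond. C1-C4 rises to a double bond. C6-C4 drops to a single bond. Nothing breaks outright, so the reacting atoms in the transition state are just the ring of four.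

What would one expect from the drawings alone? The forecaster reasoned that the open chain should be the more stable side, and it reasoned that the ring would cost energy to build. From that the forecaster expected a costly closure, with the transition state expected to sit close to the product side. The forecaster thought the hydroxyl group on C6 would trim the barrier, and it thought the methyl groups would add a touch of the same. The forecaster also expected the electrons to shift in one go, with no intermediate expected on the way.

Now along the path. Two conventions before any number. On energies: unless something else is named, an energy here is an electronic energy at B3LYP-D3(BJ)/def2-SVP in the gas phase, and a barrier is counted from the minimum at the reactant end of the path. On bonds: bond orders are Wiberg bond orders in the IAO basis.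

The thing to watch is the gap between the two chain ends. On the way up, at 26% of the stretch of the path in which the bonds change the electronic energy at B3LYP-D3(BJ)/def2-SVP in the gas phase is 31.0 kcal/mol above the minimum at the reactant end of the path, with C6-C9 at 2.45 Å (bond order 0.21).

Next question: where is the top, and how high is it? On location, the transition state comes at 53% of the stretch of the path in which the bonds change. For the closing bond itself, C6-C9 is half changed at 55% of that stretch. For the height the calculation gives a 38.5 kcal/mol barrier in electronic energy above the minimum at the reactant end of the path at B3LYP-D3(BJ)/def2-SVP in the gas phase. Single points on the same geometries give a 39.0 kcal/mol barrier in electronic energy above the minimum at the reactant end of the path at ωB97M-V/def2-TZVP//B3LYP-D3(BJ)/def2-SVP in the gas phase.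

Past the top, look again at the same pair of atoms: at 74% of the stretch of the path in which the bonds change the electronic energy at B3LYP-D3(BJ)/def2-SVP in the gas phase is 32.7 kcal/mol above the minimum at the reactant end of the path, with C6-C9 at 1.96 Å (bond order 0.72).

Now the scorecard. On the height: the blind forecast of 40.0 kcal/mol for the barrier in electronic energy above the minimum at the reactant end of the path at B3LYP-D3(BJ)/def2-SVP in the gas phase came out 1.5 kcal/mol too high, which counts as a hit. On the position of the top: the blind forecast that the transition state would be late does not hold: judged by how far the bond changes have come, the transition state is central. On the shape of the path: the forecast that the path would run in one stage holds: the path runs in one stage.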